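`CC[S@:4](=O)CC(=O)OC.C[C:9](=[O:6])[O:3][OH:1]`

You have two bonds to make here, S4-O1 and H1-O6, and two to break, O1-H1 and O1-O3, and this is the reaction that holds them: `CC[S@:4](=O)CC(=O)OC.C[C:9](=[O:6])[O:3][OH:1]>>CC[S@:4](=O)(CC(=O)OC)=[O:1].C[C:9]([OH:6])=[O:3]`. The step drawn here, read from left to right, is an oxidation of a sulfoxide to a sulfone by a peracid. The barrier is computed for the neutral sulfoxide and the neutral peracid in the gas phase, so it gives no rate, and this step alone does not show how a sulfoxide compares with its sulfide. What do you find at the sulfur? In the sulfoxide, S4 carries an ethyl group, a doubly bonded oxygen and a methylene group, and that methylene leads on to the carbonyl of a methyl ester. And the peracid? There C9 carries a methyl group, a double bond to O6 and a single bond to O3; O3 is joined to O1, and O1 bears H1. Which oxygen does S4 take up? It takes up O1, the terminal oxygen of the peracid. On the other side of the reaction, O3-C9 rises to a double bond and C9-O6 drops to a single bond. What is new in the products? S4 now bears two doubly bonded oxygens in `CC[S:4](=O)(=[O:1])CC(=O)OC`, and in `C[C:9](=[O:3])[OH:6]` O6 bears the former H1 as a hydroxyl group on C9. The geometries come from B3LYP-D3(BJ)/def2-SVP; the barriers, electronic energies in the gas phase, count from the separated molecules. 21.4 kcal/mol at M06-2X/def2-TZVP, 18.2 kcal/mol at ωB97M-V/def2-TZVP: this step's barrier moves by -3.2 kcal/mol between the two. Its class, 44 steps computed alike, has a median of -3.4 kcal/mol for that change, with eight of ten from -3.8 kcal/mol to -3.1 kcal/mol: this step lies inside that span. For a next step computed alike expect the barrier at ωB97M-V/def2-TZVP within 0.4 kcal/mol of its barrier at M06-2X/def2-TZVP plus the class's median: eight of ten or more of the counted steps lay inside. With nothing added this step's barriers at M06-2X/def2-TZVP and at ωB97M-V/def2-TZVP lie 3.2 kcal/mol apart; once the median is added the distance is 0.2 kcal/mol (the sum: 18.0 kcal/mol): within the allowance. This step belongs to the 44 steps counted.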